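Substituents first, read straight off the drawing: `CC(=O)OC[C:3]1=[CH:7][C@H:4](C)[N:8]=[N:9][CH2:2]1>>CC(=O)OC[C:3](/[CH:7]=[CH:4]\C)=[CH2:2].[N:8]#[N:9]`.

C3 carries the acetoxymethyl group: a methylene links C3 to the ester oxygen, and the acetyl sits on the other side of that oxygen. C4 carries a methyl group and one hydrogen, and it is the one stereocentre drawn in the reactant. C2 is a bare methylene with its two hydrogens. C7 has one hydrogen and nothing else. N8 and N9 carry no substituent at all. So the two carbon groups stand on C3 and C4, with C7 between them. The reactant is a single six-membered ring of four carbons and two nitrogens, with one carbon-carbon double bond and one nitrogen-nitrogen double bond in it.

As drawn, from left to right, this step is a retro-Diels-Alder loss of dinitrogen from a 3,6-dihydropyridazine to a diene.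

Now the bookkeeping, going round the ring. N8 is bonded to C4 and doubly bonded to N9, and N9 is bonded to C2. Two bonds break: C4-N8 and C2-N9. These are the only ring bonds from carbon to nitrogen, so the two nitrogens leave as dinitrogen, and N9-N8 rises to a triple bond. The four carbons that remain form an open chain running C2, C3, C7, C4. C7-C3, the ring double bond of the reactant, drops to a single bond. C4-C7 rises to a double bond, and C3-C2 rises to a double bond as well. That chain is the diene. C2 is its methylene end, C4 is its other end and still bears the methyl group, and the acetoxymethyl group stays on C3, an inner carbon of the diene. C4 is no stereocentre in the product: it now has its methyl group, its hydrogen and the double bond to C7. The two breaking bonds differ as drawn: C4-N8 starts from a carbon with a methyl group on it, C2-N9 from a methylene. Nothing in the ester group is touched. Everything that changes lies on C2, C3, C4, C7, N8 and N9.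

At B3LYP-D3(BJ)/def2-SVP in the gas phase: electronic energies, counted from the minimum at the reactant end of the path; a bond's progress is the share made of its change in Wiberg bond order between the path's two ends. The barrier comes to 12.5 kcal/mol, the reaction energy to -31.3 kcal/mol. The saddle point in numbers: C4-N8 1.87 Å (bond order 0.54) and C2-N9 1.84 Å (bond order 0.58).

41%: so far, on the mean, the two breaking bonds have come at the saddle point; over 274 steps of the class, computed alike, the median is 38%, and the middle eight tenths run from 35% to 41%: this step lies at the upper edge of that span, within a point of its end. Halved at the median of their reaction energies, -31.5 kcal/mol, these steps show a median of 38% at the saddle points of the more downhill half and of 39% in the other half: within a point of each other: in this class the two halves do not part; this step is of the less downhill half. Three classes computed alike, in the order of their median reaction energies, each with that median and with the median of how far the bonds have come at its saddle points: this step's class, 274 steps: -31.5 kcal/mol, 38%; a 1,3-dipolar cycloaddition of a nitrone to an alkene, 415 steps: -20.9 kcal/mol, 39%; a loss of dihydrogen from a five-membered ring (a 1,4-elimination across the ring), 128 steps: +10.1 kcal/mol, 47%. On a next step of this step's class allow for 3 points to either side of the class's median: eight of ten or more of its steps lie within that.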